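I start with what is drawn. The reactant is `C=[CH:8][CH:5](N)[C:6](=[O:2])[N:7](C)C`. C5 is the crowded centre of the picture: it carries an amino group, the vinyl group through C8, and the carbonyl carbon C6. C6 is double-bonded to O2 and bonded to N7, and N7 holds two methyl groups. That is a dimethylamide next to an allylic amine carbon.

Now the products. One is `N[CH:5]=[C:6]=[O:2]`, the other `C=[CH:8][N:7](C)C`. I compare atom by atom. The bond C5-C8 breaks. The bond N7-C6 breaks. A new bond N7-C8 forms. C5-C6 rises to a double bond. The vinyl group and the dimethylamino group end up joined to each other, and the piece left over keeps C5, C6 and O2 in a row.

I count the atoms that trade partners: C5, C6, N7, C8. At the saddle point these four form a ring, and O2 stays outside it with its bond to C6.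

The geometries, saddle point and the minima on both sides, come from B3LYP-D3(BJ)/def2-SVP. The other levels are single points on them.

What do I want to know? How high is the barrier at the level of the geometries? What do the other two levels give for it? What does the dispersion term do?

A convention before any value: energies are given in electronic energy at B3LYP-D3(BJ)/def2-SVP in the gas phase, unless something else is named, and a barrier is counted from the minimum at the reactant end of the path.

For the barriers, on the geometries optimised at B3LYP-D3(BJ)/def2-SVP, the saddle point's and those of the minima on both sides, the barrier in electronic energy above the minimum at the reactant end of the path in the gas phase comes to 82.1 kcal/mol at B3LYP-D3(BJ)/def2-SVP, 83.4 kcal/mol at B3LYP/def2-SVP and 82.8 kcal/mol at ωB97M-V/def2-TZVP.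

Next the reaction energies. At the level of the geometries the calculation finds a 39.1 kcal/mol reaction energy in electronic energy between the minima at the two ends of the path at B3LYP-D3(BJ)/def2-SVP in the gas phase. With the dispersion term left out I get a 38.3 kcal/mol reaction energy in electronic energy between the minima at the two ends of the path at B3LYP/def2-SVP//B3LYP-D3(BJ)/def2-SVP in the gas phase. The third level has a 39.5 kcal/mol reaction energy in electronic energy between the minima at the two ends of the path at ωB97M-V/def2-TZVP//B3LYP-D3(BJ)/def2-SVP in the gas phase.

Now the shifts. As for dispersion, at B3LYP-D3(BJ)/def2-SVP, in electronic energy, the D3(BJ) dispersion term lowers the barrier, counted from the minimum at the reactant end of the path, by 1.2 kcal/mol. As for the third level, in electronic energy in the gas phase, the change from B3LYP-D3(BJ)/def2-SVP to ωB97M-V/def2-TZVP//B3LYP-D3(BJ)/def2-SVP moves the barrier, counted from the minimum at the reactant end of the path, by 0.6 kcal/mol, which counts as about the same.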